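Look at the groups on the reacting atoms in `CC(C)(C)[S@@:7](=[O:8])[S:1][CH2:5]C1OCCO1>>CC(C)(C)[S:7][OH:8].C1COC([CH:5]=[S:1])O1`. What does S7 carry? A tert-butyl group, O8 drawn with a double bond, and S1 as its third neighbour. S1 has two neighbours, S7 and C5. C5 is a methylene carbon with H5 as one of its two hydrogens, and it is joined to the ring carbon between the two oxygens of a dioxolane, a ring of five atoms. As drawn, from left to right, this step is a syn elimination of a thiosulfinate over five centres, giving a thiocarbonyl compound and a sulfenic acid.

Which bonds change, then? H5-O8 forms, H5-C5 breaks and S1-S7 breaks. At the saddle point the reacting atoms S7, O8, H5, C5 and S1 form a ring of five atoms. What do you find new in the products? C5-S1 rises to a double bond, and C5 now bears one hydrogen and the dioxolane ring, with S1 at the end of the chain. S7-O8 drops to a single bond: S7 now bears the tert-butyl group and O8, and O8 bears the former H5.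

Electronic energies in the gas phase, barriers from the reactant at its lowest located minimum; both levels on geometries from B3LYP-D3(BJ)/def2-SVP. This step's barrier reads 20.0 kcal/mol at B3LYP-D3(BJ)/def2-SVP and 28.4 kcal/mol at ωB97M-V/def2-TZVP, a move by +8.4 kcal/mol. In its class 96 steps are computed alike, median move +10.6 kcal/mol; the middle eight tenths reach from +9.5 kcal/mol to +11.8 kcal/mol: this step lies under the lower end of that span. An estimate for a next step of the class computed alike: its barrier at B3LYP-D3(BJ)/def2-SVP and the class's median on top, 1.2 kcal/mol either way, for the barrier at ωB97M-V/def2-TZVP; eight of ten or more of the counted steps bear that out. Taken as it is, this step's barrier at B3LYP-D3(BJ)/def2-SVP misses the one at ωB97M-V/def2-TZVP by 8.4 kcal/mol; the sum comes to 30.6 kcal/mol with the median, 2.2 kcal/mol away: outside the allowance. The 96 steps counted include this step.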